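Which groups sit on the reacting atoms of `c1ccc([N+:3](=[NH:2])[NH-:7])cc1.[CH2:4]=[CH2:9]>>c1ccc([N:3]2[NH:2][CH2:4][CH2:9][NH:7]2)cc1`, and which bonds change between them?

As drawn, from left to right, this step is a 1,3-dipolar cycloaddition of an azimine to an alkene.

N3, the middle nitrogen of the azimine, carries the phenyl ring and a formal positive charge. N2 stands at one end of the azimine: it is joined to N3 by a double bond and bears one hydrogen. N7 stands at the other end: it is joined to N3 by a single bond and bears one hydrogen and a formal negative charge. Ethene brings two methylene ends, C4 and C9, linked by a double bond, with no substituent on either carbon. Two bonds form in the same step: N2-C4 joins one end of the azimine to one methylene end, and N7-C9 joins the other two. N2-N3 drops to a single bond, and C4-C9 drops to a single bond. The product `c1ccc([N:3]2[NH:2][CH2:4][CH2:9][NH:7]2)cc1` is a five-membered ring in the sequence N3, N2, C4, C9, N7, and it carries no formal charge.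

Nothing was optimised in a solvent model: the gas-phase geometries are kept, and the energy in such a model is computed on them as they are; every barrier is taken from the separated molecules; every barrier here is an electronic energy at B3LYP-D3(BJ)/def2-SVP. In a conductor-like polarizable continuum model of acetonitrile this step's barrier is 11.1 kcal/mol; in the SMD (solvation model based on density) continuum model of acetonitrile it is 9.6 kcal/mol; the shift with the change of model is -1.5 kcal/mol. Taking the 224 counted steps of the class together, a median shift of -0.7 kcal/mol is found, and a span of -1.2 kcal/mol to -0.3 kcal/mol for eight of ten; this step is one of the counted; it lies below that span. Where a further step of this class comes in, to get the barrier in the SMD model of acetonitrile, take 0.7 kcal/mol off the one in the conductor-like model of acetonitrile, plus or minus 0.5 kcal/mol, the farthest that the span runs from its median; such a margin leaves each model's own error aside; the margin of this class is larger than half of its median shift (0.5 kcal/mol against 0.7 kcal/mol): in eight of ten counted steps the barrier shifts the same way, by -1.2 kcal/mol at one end and -0.3 kcal/mol at the other. On the present step 11.1 kcal/mol less 0.7 kcal/mol comes out at 10.4 kcal/mol; computed in the SMD model of acetonitrile, the barrier is 9.6 kcal/mol, a distance of 0.8 kcal/mol, outside the margin; with nothing taken off the gap would be 1.5 kcal/mol.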